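I look at the drawing first: `C[Se@:6](=[O:9])[C:8](C)(CCC(F)(F)F)[CH3:2]>>C[Se:6][OH:9].C[C:8](CCC(F)(F)F)=[CH2:2]`. C8 is the centre of it. C8 carries Se6, a methyl group, C2 and a two-carbon chain. Se6 carries O9 and a methyl group of its own. C2 is a methyl carbon, and H2 is one of its hydrogens. I read off the changes. H2-O9 forms. H2-C2 breaks. C8-Se6 breaks. C2-C8 rises to a double bond. Se6-O9 drops to a single bond. The right-hand side holds two molecules: `C[Se]O` and `C=C(C)CCC(F)(F)F`.

Now the second reactant: `CC(=O)CC[C:8](C)([CH3:2])[Se@@:6](C)=[O:9]`. I lay it beside `C[Se@:6](=[O:9])[C:8](C)([CH3:2])CCC(F)(F)F`. Around C8 the two are alike. The one difference lies at the end of the chain. One member ends in a trifluoromethyl group, the other in an acetyl group. Two saturated carbons lie between that group and C8. It stands on no atom that gains or loses a bond, and on no neighbour of one.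

What would a group out there do to the barrier? The forecaster reasoned that neither group could conjugate with the forming double bond at that distance. It thought the effect would be mostly inductive and dipolar. It pictured C8 taking on some positive character at the transition state. It also expected O9 to need enough basicity to pull H2. The forecaster argued that a strongly withdrawing chain end would work against both. It judged the trifluoromethyl group the stronger withdrawer through a saturated link. The acetyl group should perturb the transition state less. The forecaster concluded that the acetyl member would have the lower barrier, and it guessed a figure for the gap.

Here the level is ωB97M-V/def2-TZVP//B3LYP-D3(BJ)/def2-SVP in the gas phase, energies are told in electronic energy and a barrier is measured from the reactant at its lowest located minimum, save where something else is named. On the direction of the effect, the blind forecast that the acetyl member would have the lower barrier does not hold: the barrier in electronic energy above the reactant at its lowest located minimum at ωB97M-V/def2-TZVP//B3LYP-D3(BJ)/def2-SVP in the gas phase for the acetyl member, 28.1 kcal/mol, is higher than that for the trifluoromethyl member, 25.7 kcal/mol. The blind forecast of 1.0 kcal/mol for the gap by which the acetyl member would lie below the other, both barriers taken in electronic energy above the reactant at its lowest located minimum at ωB97M-V/def2-TZVP//B3LYP-D3(BJ)/def2-SVP in the gas phase, came out 3.4 kcal/mol too large. For the pair, the barrier in electronic energy above the reactant at its lowest located minimum at ωB97M-V/def2-TZVP//B3LYP-D3(BJ)/def2-SVP in the gas phase of the acetyl member lies 2.4 kcal/mol above that of the trifluoromethyl member.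

I commit to that number and go to the saddle points. Each member has its own transition state to read. By bond order is meant the Wiberg bond order in the IAO basis, by charge the IAO charge, at B3LYP-D3(BJ)/def2-SVP. The chain hangs on C8. The bond I ask about next is C8-Se6. Then I want H2-O9 and H2-C2, and the charges on the reacting atoms. The two members are about the same in the H2-O9 distance, the H2-C2 distance, the C8-Se6 distance, the charge on H2, the charge on C2, the charge on C8, the charge on Se6 and the charge on O9, all at the transition state.

I stay with H2 between C2 and O9, one member at a time. H2-C2 and H2-O9 are about equally far along at the transition state of the trifluoromethyl member. At the transition state of the acetyl member, H2-C2 and H2-O9 are about equally far along. Where on the path does each saddle point stand? The transition state is central in both members.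

Then the far side of the step. I set the separate products of each member against its reactant. The reaction energy in electronic energy between the separate, relaxed molecules of the two sides at ωB97M-V/def2-TZVP//B3LYP-D3(BJ)/def2-SVP in the gas phase for the trifluoromethyl member, 2.3 kcal/mol, is lower than that for the acetyl member, 5.6 kcal/mol.

One pair of barriers is still open. The barrier in electronic energy above the reactant at its lowest located minimum at B3LYP-D3(BJ)/def2-SVP in the gas phase for the trifluoromethyl member, 18.1 kcal/mol, is lower than that for the acetyl member, 19.2 kcal/mol.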